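`CC(C)[C:11](=[CH:4]/[CH:5]=[CH2:9])/[CH:6]=[CH:10]\[CH3:7]`

A: On the drawn triene, C11 carries the isopropyl group and stands at the middle of the chain. C7 is a methyl carbon holding H7 at the end of one arm, and C9 is a methylene end on the other arm. Here is the step: `CC(C)[C:11](=[CH:4]/[CH:5]=[CH2:9])/[CH:6]=[CH:10]\[CH3:7]>>CC(C)[C:11](/[CH:4]=[CH:5]\[CH3:9])=[CH:6]/[CH:10]=[CH2:7]`

B: So H7 travels from one end of the chain to the other. Which bonds change?

A: The H7-C7 bond breaks and the H7-C9 bond forms. C7-C10, C6-C11 and C4-C5 each rise to a double bond, while C10-C6, C11-C4 and C5-C9 each drop to a single bond. The step drawn here, read from left to right, is a [1,7]-sigmatropic hydrogen shift. The molecules on the two sides of this step are the same, though atoms have changed places: the step is degenerate.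

B: What would one expect for the height of the barrier?

A: The forecaster pictured the hydrogen passing antarafacially across a helical triene. It reasoned that the twisting and a partial loss of conjugation would set the cost. It expected the isopropyl group on C11 to have a small effect.

B: And for the energy of reaction?

A: The forecaster reasoned that both sides were conjugated trienes of nearly identical substitution. It expected the product to lie slightly uphill.

B: Now the calculation. What is the convention?

A: For this step, what follows is electronic energy at ωB97M-V/def2-TZVP on geometries from B3LYP-D3(BJ)/def2-SVP in the gas phase, with each barrier counted from the reactant at its lowest located minimum, wherever nothing else is named. The saddle point carries a 29.5 kcal/mol barrier in electronic energy above the reactant at its lowest located minimum at ωB97M-V/def2-TZVP//B3LYP-D3(BJ)/def2-SVP in the gas phase. On the height, the blind forecast of 24.0 kcal/mol for the barrier in electronic energy above the reactant at its lowest located minimum at ωB97M-V/def2-TZVP//B3LYP-D3(BJ)/def2-SVP in the gas phase proved 5.5 kcal/mol too low.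

B: Is that minimum the one the path itself starts from?

A: The reactant end of the path is a starting point of its own, and from there the calculation has a 24.8 kcal/mol barrier in electronic energy above the minimum at the reactant end of the path at ωB97M-V/def2-TZVP//B3LYP-D3(BJ)/def2-SVP in the gas phase.

B: What happens with other functionals on the same geometries?

A: The barrier in electronic energy above the reactant at its lowest located minimum in the gas phase, always with the saddle point and the minima on both sides as optimised at B3LYP-D3(BJ)/def2-SVP, comes to 21.8 kcal/mol at B3LYP-D3(BJ)/def2-SVP, 25.1 kcal/mol at ωB97X-D/def2-SVP, 27.2 kcal/mol at ωB97X-D/def2-TZVP and 29.5 kcal/mol at ωB97M-V/def2-TZVP.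

B: How do the shifts look against the geometry's own level?

A: Set against B3LYP-D3(BJ)/def2-SVP, ωB97X-D/def2-SVP//B3LYP-D3(BJ)/def2-SVP raises the barrier, counted from the reactant at its lowest located minimum, by 3.3 kcal/mol; both barriers are in electronic energy in the gas phase. Then, set against B3LYP-D3(BJ)/def2-SVP, ωB97X-D/def2-TZVP//B3LYP-D3(BJ)/def2-SVP raises the barrier, counted from the reactant at its lowest located minimum, by 5.4 kcal/mol; both barriers are in electronic energy in the gas phase.

B: Does a surrounding medium move it?

A: The barrier, counted from the reactant at its lowest located minimum, moves by 0.1 kcal/mol on the way from the gas phase into a conductor-like polarizable continuum model of acetonitrile, at B3LYP-D3(BJ)/def2-SVP, in electronic energy: the two values count as about the same. Next, the barrier, counted from the reactant at its lowest located minimum, moves by 0.1 kcal/mol on the way from the gas phase into the SMD (solvation model based on density) continuum model of acetonitrile, at B3LYP-D3(BJ)/def2-SVP, in electronic energy: the two values count as about the same.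

B: And the other solvent?

A: The barrier, counted from the reactant at its lowest located minimum, moves by 0.1 kcal/mol on the way from the gas phase into a conductor-like polarizable continuum model of toluene, at B3LYP-D3(BJ)/def2-SVP, in electronic energy: the two values count as about the same. Likewise, the barrier, counted from the reactant at its lowest located minimum, moves by 0.1 kcal/mol on the way from the gas phase into the SMD (solvation model based on density) continuum model of toluene, at B3LYP-D3(BJ)/def2-SVP, in electronic energy: the two values count as about the same.

B: Where does the step lead?

A: The path ends with a 0.1 kcal/mol reaction energy in electronic energy between the minima at the two ends of the path at ωB97M-V/def2-TZVP//B3LYP-D3(BJ)/def2-SVP in the gas phase. The two sides show a 0.0 kcal/mol reaction energy in electronic energy between the reactant and the product, each at its lowest located minimum at ωB97M-V/def2-TZVP//B3LYP-D3(BJ)/def2-SVP in the gas phase. The geometry level shows a 0.3 kcal/mol reaction energy in electronic energy between the minima at the two ends of the path at B3LYP-D3(BJ)/def2-SVP in the gas phase. The blind forecast of 0.5 kcal/mol for the reaction energy in electronic energy between the reactant and the product, each at its lowest located minimum at ωB97M-V/def2-TZVP//B3LYP-D3(BJ)/def2-SVP in the gas phase proved 0.5 kcal/mol too high, which counts as a hit.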